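`C/[N:6]=[N+:9](\C)[N-:5]C(=O)C(F)F.N#CC[C:7]#[CH:2]`

The ring in which the bonds change has five atoms: the three nitrogens N6, N9 and N5 of `C/[N:6]=[N+:9](\C)[N-:5]C(=O)C(F)F` and the two carbons C7 and C2 of `N#CC[C:7]#[CH:2]`. Read along the chain, N6 carries a methyl group and is doubly bonded to N9. N9 carries another methyl group and the formal positive charge, and N5 carries the formal negative charge and the difluoroacetyl group. In the partner molecule a triple bond joins C7, which bears the cyanomethyl group, to C2, which bears a hydrogen. The two ends of the nitrogen chain differ, and the two ends of the triple bond differ as well.

Two ways of joining them exist. On path 2, drawn as `C/[N:6]=[N+:9](\C)[N-:5]C(=O)C(F)F.N#CC[C:7]#[CH:2]>>C[N:6]1[N:9](C)[N:5](C(=O)C(F)F)[CH:2]=[C:7]1CC#N`, N6-C7 and N5-C2 form. On path 1, drawn as `C/[N:6]=[N+:9](\C)[N-:5]C(=O)C(F)F.N#CC[C:7]#[CH:2]>>C[N:6]1[N:9](C)[N:5](C(=O)C(F)F)[C:7](CC#N)=[CH:2]1`, N6-C2 and N5-C7 form. Both products are five-membered rings of three nitrogens and two carbons. On path 2 the cyanomethyl group stands on the ring carbon bonded to N6, and on path 1 it stands on the ring carbon bonded to N5, beside the difluoroacetyl group. In each drawn product N6-N9 drops to a single bond, C7 and C2 are joined by a double bond, and the formal charges are gone.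

Several questions are open at this fork. How far has each new bond come at each saddle point? How high is each barrier, with both counted from the same two molecules? Do the finished rings differ in energy? And what separates the two transition states?

Progress along the new bonds is a matter of bond order, and the bond orders are of Wiberg's kind, in the IAO basis, at B3LYP-D3(BJ)/def2-SVP. Take path 2. N5-C2 at the transition state of path 2, 2.10 Å, is shorter than N6-C7, 2.17 Å. As for the progress of this pair, N5-C2 and N6-C7 are about equally far along at the transition state of path 2. Path 1 poses the same questions for its own pair of bonds. N6-C2 at the transition state of path 1, 2.06 Å, is shorter than N5-C7, 2.20 Å. Measured by progress, at the transition state of path 1, N6-C2 and N5-C7 are about equally far along.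

With the geometry in hand, energies can enter, and here the level is ωB97M-V/def2-TZVP//B3LYP-D3(BJ)/def2-SVP in the gas phase, energies are told in electronic energy and a barrier is measured from the separated molecules, save where something else is named. Set side by side, from path 2 to path 1 the barrier in electronic energy above the separated molecules at ωB97M-V/def2-TZVP//B3LYP-D3(BJ)/def2-SVP in the gas phase goes down by 2.1 kcal/mol, from 10.3 kcal/mol to 8.2 kcal/mol. In the terms of this calculation, path 1 is favoured over path 2, of the paths computed. What stands here is a comparison of two computed barriers.

What, then, sets the two transition states apart? The atoms are paired differently, with C2 bonded to N5 on path 2 and to N6 on path 1. Where do the saddle points stand on the way from the two molecules to the ring? The transition state is early in both paths. And how do the two new bonds share the change? The two paths are about the same in the mean share of their change in bond order that the two forming bonds have made and the synchronicity, all at the transition state. What differs is the pairing of the atoms, and with it the site of the cyanomethyl group on the ring.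

The finished rings are the next thing to ask about. How do the two products compare in energy? The reaction energy in electronic energy between the separate, relaxed molecules of the two sides at ωB97M-V/def2-TZVP//B3LYP-D3(BJ)/def2-SVP in the gas phase on path 2, -65.1 kcal/mol, and that on path 1, -65.7 kcal/mol, are about the same. The same pair of barriers can also be read at the level of the geometries, and the barrier in electronic energy above the separated molecules at B3LYP-D3(BJ)/def2-SVP in the gas phase on path 2, 3.8 kcal/mol, is higher than that on path 1, 1.2 kcal/mol.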